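In `CC/[N:3]=[N+:7](/C)[O-:8]` and `C/[N:3]=[N+:7](/C)[O-:8]` the chain N3, N7, O8 carries one group on each nitrogen: N7 bears a methyl group in both molecules, while N3 bears an ethyl group in the ethyl member and a methyl group in the methyl member. Each molecule adds to ethene, `[CH2:1]=[CH2:9]`, and a ring of five atoms closes, giving `CC[N:3]1[CH2:1][CH2:9][O:8][N:7]1C` in the ethyl member and `C[N:3]1[CH2:1][CH2:9][O:8][N:7]1C` in the methyl member. Two bonds form, N3-C1 and O8-C9. C1-C9 drops to a single bond, and N3-N7 drops to a single bond as well. The group that differs sits directly on N3, an atom that gains a bond. Everything else in the two reactions is identical.

The forecaster reasoned that ethyl would donate electrons marginally better than methyl. It reasoned that an ethene without a polarizing group would give this difference almost no leverage. The forecaster expected the additional methylene to bring mild repulsion near C1 as N3-C1 forms. The forecaster judged that this repulsion would slightly outweigh the donor effect. The forecaster concluded that the two barriers would be about the same, with the methyl member very slightly lower.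

Energies are given in electronic energy at ωB97M-V/def2-TZVP//B3LYP-D3(BJ)/def2-SVP in the gas phase, unless something else is named, and a barrier is counted from the separated molecules. On the sign of the effect: the blind forecast that the two barriers would come out about the same does not hold: the barrier in electronic energy above the separated molecules at ωB97M-V/def2-TZVP//B3LYP-D3(BJ)/def2-SVP in the gas phase for the methyl member, 27.3 kcal/mol, is higher than that for the ethyl member, 25.8 kcal/mol. The blind forecast of 0.5 kcal/mol for the gap between the two barriers in electronic energy above the separated molecules at ωB97M-V/def2-TZVP//B3LYP-D3(BJ)/def2-SVP in the gas phase came out 1.0 kcal/mol too small. Set side by side, the barrier in electronic energy above the separated molecules at ωB97M-V/def2-TZVP//B3LYP-D3(BJ)/def2-SVP in the gas phase of the ethyl member lies 1.5 kcal/mol below that of the methyl member.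

The next question concerns the transition states. The bond to look at is N3-C1, on the atom that carries the group that differs, and beside it O8-C9. By bond order is meant the Wiberg bond order in the IAO basis, by charge the IAO charge, at B3LYP-D3(BJ)/def2-SVP. N3-C1 and O8-C9 are about equally far along at the transition state of the ethyl member. For the other member, at the transition state of the methyl member, N3-C1 and O8-C9 are about equally far along. On the position along the path, the transition state is central in both members. Across the pair, the two members are about the same in the share of its change in bond order that N3-C1 has made, the share of its change in bond order that O8-C9 has made, the charge on N3, the charge on O8, the charge on C1 and the charge on C9, all at the transition state.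

The step ends in the ring, and there the reaction energy in electronic energy between the separate, relaxed molecules of the two sides at ωB97M-V/def2-TZVP//B3LYP-D3(BJ)/def2-SVP in the gas phase for the ethyl member, -18.4 kcal/mol, is lower than that for the methyl member, -16.8 kcal/mol. A second pair of barriers closes the comparison: the barrier in electronic energy above the separated molecules at B3LYP-D3(BJ)/def2-SVP in the gas phase for the ethyl member, 21.0 kcal/mol, is lower than that for the methyl member, 22.4 kcal/mol.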